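In `CC(=O)[N-:7]/[N+:2](C)=[N:1]/C(F)(F)F.N#CC[C:3]#[CH:4]>>CC(=O)[N:7]1[N:2](C)[N:1](C(F)(F)F)[C:3](CC#N)=[CH:4]1`, an acetyl group sits on N7, a methyl group on N2 and a trifluoromethyl group on N1, while C3 carries a cyanomethyl group and C4 carries a hydrogen atom. The step drawn here, read from left to right, is a 1,3-dipolar cycloaddition of an azimine to an alkyne. The azimine `CC(=O)[N-:7]/[N+:2](C)=[N:1]/C(F)(F)F` is an open chain of three nitrogen atoms, N7, N2 and N1, with N2 in the middle. As drawn, N7 bears a formal negative charge, N2 bears a formal positive charge, and a double bond joins N2 to N1. Its partner `[CH:4]#[C:3]CC#N` is a terminal alkyne in which C3 and C4 share a triple bond; a methylene carbon links C3 to the cyano group. The product `CC(=O)[N:7]1[CH:4]=[C:3](CC#N)[N:1](C(F)(F)F)[N:2]1C` is a neutral molecule with a ring of five atoms, three nitrogen and two carbon, in the sequence N7, N2, N1, C3, C4. Two new bonds stand on the product side. N1-C3 joins the nitrogen bearing the trifluoromethyl group to the carbon bearing the cyanomethyl group, and N7-C4 joins the nitrogen bearing the acetyl group to the carbon bearing the hydrogen atom. No drawn bond of either reactant breaks outright. N1-N2 drops to a single bond, and C3-C4, triple in the alkyne, is a double bond in the ring. In the product the formal charges of N7 and N2 are gone, and each of the three ring nitrogen atoms carries three single bonds. One set of geometries, optimised at B3LYP-D3(BJ)/def2-SVP, serves both levels; all energies are electronic energies in the gas phase; each reaction energy is taken between the separate, relaxed molecules of the two sides. At M06-2X/def2-TZVP this step's reaction energy is -69.8 kcal/mol; at ωB97M-V/def2-TZVP it is -72.4 kcal/mol; the shift is -2.6 kcal/mol. Over 413 counted steps of this class, the median shift is -2.8 kcal/mol, with eight of ten between -3.7 kcal/mol and -1.8 kcal/mol; this step is among those counted and lies inside that span. With a further step of this class in hand, take 2.8 kcal/mol off the value at M06-2X/def2-TZVP, and the result estimates that step's reaction energy at ωB97M-V/def2-TZVP, with a margin of 1.0 kcal/mol, as far as that span reaches from the median; that margin is on the change of level alone. For this step the rule yields -69.8 kcal/mol less 2.8 kcal/mol, that is -72.6 kcal/mol, against -72.4 kcal/mol at ωB97M-V/def2-TZVP; the two values lie 0.2 kcal/mol apart, inside the margin.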